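What could the forecaster see, and what stayed hidden from it? It had the structures, the bonds that change, the level and the medium, and it had no number from the calculation. Everything has to start from the drawing. The drawing comes to this: `COC(OC)[C:2]1=[CH:3][CH2:4][O:5][S@@:7](=O)[CH2:9]1>>COC(OC)[C:2]([CH:3]=[CH2:4])=[CH2:9].O=[S:7]=[O:5]`.

The step drawn here, read from left to right, is a retro-hetero-Diels-Alder loss of sulfur dioxide from a sultine to a diene.

What can be read off the left side? The ring holds six atoms: C2, C3, C4, O5, S7 and C9. C2 and C3 share the double bond of the ring, C2 carries the dimethoxymethyl group, and S7 carries an oxygen outside the ring. Two bonds break, C9-S7 and C4-O5. On the right side C9-C2 rises to a double bond, C3-C4 rises to a double bond and C2-C3 drops to a single bond, while O5-S7 rises to a double bond in the departing sulfur dioxide.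

How high should the climb be for somebody with no number in hand? The forecaster reasoned that a ring of this kind would be thermally fragile. It argued that the carbon-sulfur bond was long and weak and that the sulfur fragment would be an extremely good leaving group. The forecaster judged that the dimethoxymethyl group would have a small effect on the barrier. The forecaster inferred a value for the barrier from these points.

And what should the transition state look like? The forecaster reasoned that the carbon-sulfur bond would be stretched considerably because it was the longer and weaker of the two. It expected the carbon-oxygen bond to lengthen moderately. The forecaster pictured both bonds partly broken and the diene partly formed, and it judged that the transition state would be central.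

Now the calculation. Does a true saddle connect the two sides, and is there anything on the way? The optimised structure has a single imaginary frequency of 367i cm-1. The path runs in one stage. What has to be known next is the height of that path, and for a height the terms must be fixed. What follows is electronic energy at ωB97M-V/def2-TZVP on geometries from B3LYP-D3(BJ)/def2-SVP in the gas phase wherever nothing else is named, with each barrier counted from the reactant at its lowest located minimum. The transition state computed for this step is the exo one; the endo one lies lower in energy. The climb comes out as a barrier of 27.7 kcal/mol in electronic energy above the reactant at its lowest located minimum at ωB97M-V/def2-TZVP//B3LYP-D3(BJ)/def2-SVP in the gas phase. The blind forecast of 27.0 kcal/mol for the barrier in electronic energy above the reactant at its lowest located minimum at ωB97M-V/def2-TZVP//B3LYP-D3(BJ)/def2-SVP in the gas phase came out 0.7 kcal/mol too low, which counts as a hit.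

A barrier is one end of the question, and the two sides of the step are the other. For the step as a whole there is a 13.7 kcal/mol reaction energy in electronic energy between the separate, relaxed molecules of the two sides at ωB97M-V/def2-TZVP//B3LYP-D3(BJ)/def2-SVP in the gas phase.

What has happened to the two breaking bonds by the top of the climb? A baseline is needed before any stretch can be judged: the path opens with C9-S7 measuring 1.90 Å at the reactant end of the path and C4-O5 measuring 1.45 Å. On the sulfur side the transition state has C9-S7 measuring 2.29 Å at the transition state. The forecast of 2.50 Å for C9-S7 came out 0.21 Å too long. On the oxygen side the transition state has C4-O5 measuring 2.02 Å. The forecast of 2.05 Å for C4-O5 came out 0.03 Å too long, which counts as a hit.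

How is the motion across the barrier shared out? Of the stretching of the two breaking bonds in the imaginary mode, C9-S7 makes up 25%; of the stretching of the two breaking bonds in the imaginary mode, C4-O5 makes up 75%.

A distance is still only a distance. How much bonding remains in each of these contacts? The charges are IAO charges and the bond orders are of Wiberg's kind, in the IAO basis, at B3LYP-D3(BJ)/def2-SVP. The bond order of C9-S7 at the transition state, 0.42, and that of C4-O5, 0.37, are about the same. And what of the carbon frame, where the diene has to appear? At the transition state it shows a bond order of 1.38 for C9-C2 at the transition state and a bond order of 1.43 for C3-C4, beside a bond order of 1.40 for C2-C3. The sulfur dioxide unit, for its part, has a bond order of 1.13 for O5-S7.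

Does charge move as the ring opens? Each atom has to be compared with itself. A charge of -0.56 e on O5 at the reactant end of the path stands beside a charge of -0.68 e on O5 at the transition state. For the carbon that parts from this oxygen the pair is a charge of -0.07 e on C4 at the reactant end of the path and a charge of -0.13 e on C4 at the transition state. The sulfur atom comes with a charge of 1.24 e on S7 at the reactant end of the path and a charge of 1.26 e on S7 at the transition state. Its carbon partner has a charge of -0.41 e on C9 at the reactant end of the path and a charge of -0.36 e on C9 at the transition state.

One question remains, and it needs a measure of progress and not a distance. How far have the breaking bonds come? C9-S7 has made 52% of its change in bond order, and C4-O5 has made 61% of its change in bond order. The two breaking bonds have made 56% of their change in bond order on average. Where, then, does the transition state stand? The blind forecast that the transition state would be central holds: the transition state is central.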